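Here is what a bench chemist would have on the desk. The forecaster had the two drawn structures and the bonds that change, and it had no computed energy, length or charge. The step as drawn is `CO[C:8](=O)[C@:1]1(C)[CH:3]=[CH:5][C:2](OC(C)C)=[CH:4]1>>CO[C:8](=O)[C@H:3]1[C:1](C)=[CH:4][C:2](OC(C)C)=[CH:5]1`. The step drawn here, read from left to right, is a [1,5]-sigmatropic shift of an acyl group around a cyclopentadiene ring.

Start with the atoms. The ring has five carbons. C8 is the carbonyl carbon of the ester group, and it begins on C1, which also carries a methyl group. C1 has two ring neighbours, C3 and C4, and the ester carbon lands on C3. So C8-C1 breaks and C8-C3 forms. C3 starts with one hydrogen and keeps it, and C1 keeps its methyl group. The ring double bonds move along: C1-C4 and C5-C2 rise to double bonds, while C3-C5 and C2-C4 drop to single bonds. The isopropoxy group stays on C2 throughout.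

The forecaster pictured C8 bridging the ring, partly bonded to both C1 and C3. It reasoned that the carbonyl carbon could accept electron density from the ring in that bridged arrangement. The ring should then take on some positive character, with the migrating carbon somewhat negative. The oxygen on C2 should stabilise that positive ring and lower the barrier. The forecaster judged the double bonds of the product better substituted, so it expected the step to release energy. It argued that such a step should pass through a transition state close to the reactant. The breaking C8-C1 should then stay the shorter partial bond, and the forming C8-C3 should be the longer one. The forecaster concluded that the oxygen would keep the barrier down and that the transition state would be early.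

Now the calculation. Energies are given in electronic energy at PBE0-D3(BJ)/def2-SVP//B3LYP-D3(BJ)/def2-SVP in the gas phase, unless something else is named, and a barrier is counted from the reactant at its lowest located minimum. The saddle point between the two structures has a single imaginary frequency of 615i cm-1, and the path runs in one stage. The energy balance of the whole step is a reaction energy of -4.3 kcal/mol in electronic energy between the separate, relaxed molecules of the two sides at PBE0-D3(BJ)/def2-SVP//B3LYP-D3(BJ)/def2-SVP in the gas phase. For the climb to the saddle point, the calculation gives a barrier in electronic energy above the reactant at its lowest located minimum at PBE0-D3(BJ)/def2-SVP//B3LYP-D3(BJ)/def2-SVP in the gas phase that comes to 27.8 kcal/mol. The blind forecast of 23.0 kcal/mol for the barrier in electronic energy above the reactant at its lowest located minimum at PBE0-D3(BJ)/def2-SVP//B3LYP-D3(BJ)/def2-SVP in the gas phase lies 4.8 kcal/mol under the calculated value.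

Next come the two bonds to the ester carbon. The breaking bond starts with a C8-C1 distance of 1.53 Å at the reactant end of the path, and the optimised saddle point has a C8-C1 distance of 1.91 Å at the transition state. The forecast of 2.00 Å for C8-C1 is 0.09 Å longer than the calculated value and counts as a hit. The forming bond has to arrive at a C8-C3 distance of 1.52 Å at the product end of the path, and the saddle point has a C8-C3 distance of 1.91 Å at the transition state. The forecast of 2.20 Å for C8-C3 is 0.29 Å longer than the calculated value. C8-C3 at the transition state, 1.91 Å, and C8-C1, 1.91 Å, are about the same.

Then the motion over the saddle point itself. Of the stretching of the two forming and breaking bonds in the imaginary mode, C8-C3 makes up 51%.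

Bond orders give a second view of the same structure. The charges are IAO charges and the bond orders are of Wiberg's kind, in the IAO basis, at B3LYP-D3(BJ)/def2-SVP. The two bonds to the ester carbon show a bond order of 0.41 for C8-C3 at the transition state and a bond order of 0.43 for C8-C1. Around the ring there is a bond order of 1.32 for C1-C4 and a bond order of 1.33 for C5-C2. Beside them stand a bond order of 1.38 for C3-C5 and a bond order of 1.38 for C2-C4. How far have the two main bonds come? C8-C3 has covered 42% of the way to its product bond order, and C8-C1 has covered 54% of the way to its product bond order. The two forming and breaking bonds have made 48% of their change in bond order on average, and the calculation has a synchronicity of 0.88 at the transition state.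

That leaves the place of the saddle point along the path. The blind forecast that the transition state would be early does not hold: this is a central transition state.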